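Start with the ring of six reacting atoms, and read it off the reaction as drawn: `F[C:6]([CH:8]=[CH2:7])=[CH2:4].O=[N+]([O-])/[CH:3]=[CH:2]/C(F)(F)F>>O=[N+]([O-])[C@H:3]1[CH2:4][C:6](F)=[CH:8][CH2:7][C@@H:2]1C(F)(F)F`. Go round it with me: C7, C8, C6, C4, C3, C2, and back to C7. C6 carries the fluorine, C3 the nitro group and C2 the trifluoromethyl group. Two bonds form, C7-C2 and C4-C3. C7-C8 drops to a single bond, and so do C6-C4 and C2-C3, while C8-C6 rises to a double bond. As drawn, from left to right, this step is a Diels-Alder reaction. The transition state here is exo, with the nitro group as the reference.

So how high is the barrier of this step? And which energy do you mean when you say "barrier"? Let us fix that now. Unless the sentence names something else, read every energy as electronic energy at ωB97M-V/def2-TZVP on geometries from B3LYP-D3(BJ)/def2-SVP in the gas phase and every barrier as measured from the separated molecules. On that footing, the calculation finds a barrier of 13.9 kcal/mol in electronic energy above the separated molecules at ωB97M-V/def2-TZVP//B3LYP-D3(BJ)/def2-SVP in the gas phase.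

What happens when you change the kind of energy? Take zero-point energy, and you read a barrier of 15.6 kcal/mol in electronic energy with zero-point energy above the separated molecules at ωB97M-V/def2-TZVP//B3LYP-D3(BJ)/def2-SVP in the gas phase. Turn to enthalpy, and you have a barrier of 14.7 kcal/mol in enthalpy above the separated molecules at ωB97M-V/def2-TZVP//B3LYP-D3(BJ)/def2-SVP in the gas phase. Free energy brings a barrier of 29.5 kcal/mol in free energy (harmonic, 1 atm) above the separated molecules at ωB97M-V/def2-TZVP//B3LYP-D3(BJ)/def2-SVP in the gas phase. Treat the low modes after Grimme, and the same saddle point shows a barrier of 29.9 kcal/mol in free energy (low modes after Grimme, 1 atm) above the separated molecules at ωB97M-V/def2-TZVP//B3LYP-D3(BJ)/def2-SVP in the gas phase.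

What is a standard state? It says at which concentration every species is taken when its free energy is quoted: a fixed pressure for a gas, or a fixed molarity for a dissolved species. Switch the standard state, and the harmonic treatment gives a barrier of 27.6 kcal/mol in free energy (harmonic, 1 M) above the separated molecules at ωB97M-V/def2-TZVP//B3LYP-D3(BJ)/def2-SVP in the gas phase. The Grimme treatment then gives a barrier of 28.0 kcal/mol in free energy (low modes after Grimme, 1 M) above the separated molecules at ωB97M-V/def2-TZVP//B3LYP-D3(BJ)/def2-SVP in the gas phase.

Now keep the geometries and change the level. The barrier in electronic energy above the separated molecules in the gas phase, always with the saddle point and the minima on both sides as optimised at B3LYP-D3(BJ)/def2-SVP, comes to 6.3 kcal/mol at B3LYP-D3(BJ)/def2-SVP, 12.7 kcal/mol at ωB97X-D/6-311+G(d,p), 10.4 kcal/mol at ωB97X-D/def2-SVP and 13.9 kcal/mol at ωB97M-V/def2-TZVP. How does each shift look against the level that made the geometries? With B3LYP-D3(BJ)/def2-SVP as the reference, ωB97X-D/6-311+G(d,p)//B3LYP-D3(BJ)/def2-SVP gives a barrier, counted from the separated molecules, that is 6.4 kcal/mol higher, in electronic energy in the gas phase. Beside it, with B3LYP-D3(BJ)/def2-SVP as the reference, ωB97X-D/def2-SVP//B3LYP-D3(BJ)/def2-SVP gives a barrier, counted from the separated molecules, that is 4.1 kcal/mol higher, in electronic energy in the gas phase.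

And where does the step lead? The path carries a -47.9 kcal/mol reaction energy in electronic energy between the minima at the two ends of the path at B3LYP-D3(BJ)/def2-SVP in the gas phase. The step shows a -50.0 kcal/mol reaction energy in electronic energy between the minima at the two ends of the path at ωB97M-V/def2-TZVP//B3LYP-D3(BJ)/def2-SVP in the gas phase.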